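`C1CCC(C[S@@H+:4][SiH2-:9])C1`

A: Both reactions have one reacting core: S4 carries H4 and Si9, and a methylene group stands on the other side of S4. The cyclopentyl member is `C1CCC(C[S@@H+:4][SiH2-:9])C1>>C1CCC(C[S:4][SiH3:9])C1`, and the 2-methoxyphenyl member is `COc1ccccc1C[S@@H+:4][SiH2-:9]>>COc1ccccc1C[S:4][SiH3:9]`.

B: What happens at that core?

A: H4 moves from S4 to Si9. The Si9-H4 bond forms and the S4-H4 bond breaks in the same step.

B: And what has been changed?

A: One group only, a cyclopentyl ring in one reaction and a 2-methoxyphenyl ring in the other. It is bonded to the methylene carbon, and that carbon is bonded to S4. The methylene carbon keeps all its bonds, so the change stands one atom away from the reacting atoms.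

B: Then two questions are open. Does a group in that position touch the barrier? Does it touch anything at the transition state?

A: Take the barrier. For the energies, unless the sentence names something else, read every energy as electronic energy at ωB97M-V/def2-TZVP on geometries from B3LYP-D3(BJ)/def2-SVP in the gas phase and every barrier as measured from the reactant at its lowest located minimum. In the calculation, from the 2-methoxyphenyl member to the cyclopentyl member the barrier in electronic energy above the reactant at its lowest located minimum at ωB97M-V/def2-TZVP//B3LYP-D3(BJ)/def2-SVP in the gas phase goes down by 1.5 kcal/mol, from 21.3 kcal/mol to 19.8 kcal/mol.

B: Now the transition states. The group's link to the reacting atoms runs through S4, so I ask about S4-H4, and then about Si9-H4. What are the two bonds like, and what charges do the atoms carry?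

A: For these quantities, the bond orders are of Wiberg's kind, in the IAO basis and the charges are IAO charges, at B3LYP-D3(BJ)/def2-SVP. Side by side, the two members are about the same in the Si9-H4 distance, the S4-H4 distance, the charge on Si9, the charge on S4 and the charge on H4, all at the transition state.

B: How evenly do the two bonds change within each member?

A: The optimised structures answer that: Si9-H4 and S4-H4 are about equally far along at the transition state of the cyclopentyl member, and Si9-H4 and S4-H4 are about equally far along at the transition state of the 2-methoxyphenyl member.

B: Where does the saddle point stand on the path?

A: On that point, the transition state is central in both members.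

B: And where does the step end?

A: At the product, and the reaction energy in electronic energy between the reactant and the product, each at its lowest located minimum at ωB97M-V/def2-TZVP//B3LYP-D3(BJ)/def2-SVP in the gas phase for the 2-methoxyphenyl member, -43.8 kcal/mol, and that for the cyclopentyl member, -43.8 kcal/mol, are about the same.

B: What do the geometry calculations alone give for the barriers?

A: There, the barrier in electronic energy above the reactant at its lowest located minimum at B3LYP-D3(BJ)/def2-SVP in the gas phase for the 2-methoxyphenyl member, 17.0 kcal/mol, and that for the cyclopentyl member, 16.4 kcal/mol, are about the same.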